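A: Start with the groups next to the metal in this step, an aryl bromide meeting a copper amide complex: `CCOC(=O)[C@]12C(=O)OCC=C1CO[C@H]2c1cc[c:1]([Br:2])cc1.[Cu:3]<-1([N:4]2CCCC2=O)<-[n]2c(-c3[n]1ccc(C(C)(C)C)c3)cc(cc2)C(C)(C)C>>[Cu:3]<-1([Br:2])([N:4]2CCCC2=O)(<-[n]2c(cc(cc2)C(C)(C)C)-c2[n]1ccc(C(C)(C)C)c2)[c:1]1ccc(cc1)[C@@H]1OCC2[C@@]1(C(=O)OCC=2)C(OCC)=O`.

B: At the start Cu3 holds di-tert-butylbipyridine and a deprotonated pyrrolidinone. N4 is the ring atom beside the carbonyl carbon, and the bipyridine holds Cu3 through both of its ring nitrogens.

A: The step is the cleavage of an aryl-halogen bond at a neutral copper complex, an oxidative addition. On the other partner, C1 sits in a benzene ring and carries Br2. The para carbon of that ring holds the carbon of an oxygen ring, which is fused to a lactone and bears an ethyl ester.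

B: Both energies and geometries rest on a neural network potential, OrbMol v2. Now, which atoms take part?

A: As the drawing has it, Cu3-C1 and Cu3-Br2 form while C1-Br2 breaks. The lactone, the ester and the oxygen ring stay as drawn, and at the finish Cu3 holds the aryl ring, Br2, N4 and the bipyridine together.

B: The drawing leaves some things open. Do the partners begin as separate molecules?

A: The two drawn molecules make up one complex at the start.

B: Is the aryl bromide already on the metal?

A: The aryl halide is not yet bound to Cu3 at the start, and its approach is part of the climb.

B: Which spin state was used?

A: The complex was taken as a singlet throughout.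

B: What happens along the breaking bond?

A: At the top C1-Br2 measures 2.40 Å; it is 1.90 Å at the outset and 3.63 Å at the finish.

B: And around the metal?

A: Cu3-C1 passes from 1.96 Å at the top to 1.89 Å at the finish. Cu3-Br2 goes from 2.32 Å at the top to 2.57 Å at the finish. At the top Cu3-N4 is 2.10 Å, at the finish 1.86 Å.

B: What about the angles at Cu3?

A: The angle C1-Cu3-Br2 passes from 68° at the top to 108° at the finish. At the top the angle N4-Cu3-C1 is 106°, at the finish 78°.

B: Now for the energies.

A: OrbMol v2 was fitted to ωB97M-V/def2-TZVPD; a small network trained at that level on like steps corrected its electronic energies.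

B: Which energy scale do we read them on?

A: Barriers count from the starting minimum, as gas-phase electronic energy.

B: What does the step cost?

A: It takes a climb of 30.4 kcal/mol to the saddle point.

B: The barrier counts from a single conformer and arrangement of the partners, and a lower one may exist.

A: The step ends 21.5 kcal/mol above its start. From the finish, the copper product faces a return barrier of 8.9 kcal/mol.

B: What do those energies contain?

A: The electronic energies hold no zero-point energy.

B: And the rest of the cycle?

A: The other steps of the cycle were not computed.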